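`C1CC1[N+:1](=[CH2:4])[O-:2].N#C[C:5]#[C:7]C#N`

A cyclopropyl group sits on N1 and two hydrogens sit on C4 of the nitrone, and a cyano group sits on each of C5 and C7 of the alkyne, in the reaction `C1CC1[N+:1](=[CH2:4])[O-:2].N#C[C:5]#[C:7]C#N>>N#C[C:5]1=[C:7](C#N)[O:2][N:1](C2CC2)[CH2:4]1`. As drawn, from left to right, this step is a 1,3-dipolar cycloaddition of a nitrone to an alkyne. The left side holds two molecules. The nitrone, `[CH2:4]=[N+:1]([O-:2])C1CC1`, has a formal positive charge on N1, which carries a double bond to the methylene carbon C4 and a single bond to O2, and O2 bears a formal negative charge. The alkyne, `N#C[C:5]#[C:7]C#N`, has a triple bond between C5 and C7, and neither carbon bears a hydrogen. The right side is one molecule, `N#C[C:5]1=[C:7](C#N)[O:2][N:1](C2CC2)[CH2:4]1`, with no formal charges and a ring of five atoms: N1, O2, C7, C5 and C4. Two bonds are new on the product side: C4-C5 joins the methylene carbon to one alkyne carbon, and O2-C7 joins the oxygen to the other. No bond is gone as drawn. C4-N1 drops to a single bond, and C5-C7 drops to a double bond.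

The energies are electronic, in the gas phase; only the level of the energy changes: the geometries are those of B3LYP-D3(BJ)/def2-SVP; each reaction energy is taken between the separate, relaxed molecules of the two sides. For this step the calculation gives a reaction energy of -48.6 kcal/mol at B3LYP-D3(BJ)/def2-SVP and of -44.1 kcal/mol at B3LYP-D3(BJ)/def2-TZVP; that is a shift of +4.5 kcal/mol. Within the class, over 416 counted steps, the median shift is +7.6 kcal/mol, with eight of ten between +6.4 kcal/mol and +8.9 kcal/mol; this step is among those counted and lies under that span. On a further step of the class, add 7.6 kcal/mol to its reaction energy at B3LYP-D3(BJ)/def2-SVP to estimate the one at B3LYP-D3(BJ)/def2-TZVP, allowing 1.3 kcal/mol, as far as that span reaches from the median; that margin is on the change of level alone. For this step the rule yields -48.6 kcal/mol plus 7.6 kcal/mol, that is -41.0 kcal/mol, against -44.1 kcal/mol at B3LYP-D3(BJ)/def2-TZVP; 3.1 kcal/mol apart, outside the margin.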